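`C[Si](C)(C)O/[CH:5]=[CH:4]/[CH2:3][O:2][CH:9]=[CH2:7]`

The ring of atoms in which the bonds change is the place to start: at the saddle point C3, O2, C9, C7, C5 and C4 make up a ring of six atoms, and it is a boat. Now the reaction as drawn: `C[Si](C)(C)O/[CH:5]=[CH:4]/[CH2:3][O:2][CH:9]=[CH2:7]>>C[Si](C)(C)O[C@H:5]([CH2:7][CH:9]=[O:2])[CH:4]=[CH2:3]`. The left side is an allyl vinyl ether. O2 links two carbon chains: C9 belongs to a vinyl group whose methylene end is C7, and C3 is a methylene carbon attached to C4 of the second double bond. C5 carries one hydrogen and the trimethylsilyloxy group, and its double bond is drawn trans. Walk along the chain from C7 to C5 and you pass C9, O2, C3 and C4, six atoms in all, with a double bond at each end.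

On the right side C7 is bonded to C5 and O2 is no longer bonded to C3, so C7-C5 forms and O2-C3 breaks in this step. The drawing also settles four bond orders. C9-O2 rises to a double bond, and C9 ends up as an aldehyde carbon. C7-C9 drops to a single bond. C3-C4 rises to a double bond, and C3 and C4 end up as a vinyl group on C5. C4-C5 drops to a single bond. Count the double bonds: two on the left and two on the right, one of them now carbon-oxygen. C5 starts as a doubly bonded carbon and ends with four different substituents: hydrogen, the silyloxy oxygen, C4 and C7. The product is drawn as one enantiomer. The silicon group takes part in none of the bond changes as drawn: its oxygen stays on C5 and the silicon stays on that oxygen. How high is this saddle point?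

Each number in a solvent rests on single points at the gas-phase geometries, in electronic energy at B3LYP-D3(BJ)/def2-SVP, and is set against the gas phase; the barrier is counted from the minimum at the reactant end of the path; up to 0.5 kcal/mol counts as about the same. The calculation arrives at a barrier of 28.6 kcal/mol in the gas phase. C5 and C7 are the two carbons of the new bond. Acetonitrile lowers the barrier by 2.6 kcal/mol in the conductor-like model and lowers it by 2.4 kcal/mol in SMD. Toluene lowers the barrier by 1.4 kcal/mol in the conductor-like model and lowers it by 1.5 kcal/mol in SMD. In the conductor-like model the barrier comes out 1.2 kcal/mol lower in acetonitrile than in toluene. By charge is meant the IAO charge. The labelled atoms as drawn are C3, O2, C4, C5, C7 and C9, and at them C7-C5 forms, O2-C3 breaks, C9-O2 rises to a double bond, C3-C4 rises to a double bond, C7-C9 drops to a single bond and C4-C5 drops to a single bond. At the transition state the labelled atoms bear 0.35 e more charge, signs aside, than at the reactant end of the path. Take 100 steps computed alike whose labelled atoms bear over 0.10 e more charge, signs aside, at the transition state: acetonitrile in the conductor-like model lowers the barrier in 64 of them, leaves it about the same in 20 and raises it in 16; this step is among the 64 with the lower barrier; in SMD acetonitrile lowers this step's barrier.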